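`COc1ccccc1[C:1]([S:2][CH2:4][CH:7]=[CH2:5])=[CH2:8]`

Let us start with what sits on the reacting atoms. C1 carries an aryl ring with a methoxy group next to the point of attachment, then S2, and then the methylene carbon C8 through a double bond. S2 also carries an allyl group: C4 is its methylene, and C7 and C5 are joined by its double bond. Here is the step as drawn: `COc1ccccc1[C:1]([S:2][CH2:4][CH:7]=[CH2:5])=[CH2:8]>>COc1ccccc1[C:1](=[S:2])[CH2:8][CH2:5][CH:7]=[CH2:4]`.

As drawn, from left to right, this step is a Claisen-type [3,3]-sigmatropic rearrangement of an allyl vinyl or allyl aryl ether, sulfide or amine.

Reading across, C8-C5 forms and S2-C4 breaks. C1-S2 rises to a double bond, C4-C7 rises to a double bond, C8-C1 drops to a single bond and C7-C5 drops to a single bond. At the transition state the reacting atoms form a ring of six atoms, a chair.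

How high should the climb be? The forecaster reasoned that sulfur's long, weak bonds should let S2-C4 break readily. The aryl group should slightly stabilise the starting material through conjugation with the vinyl double bond, but it should also stabilise the thiocarbonyl character developing at C1. The methoxy group should feed electron density into the ring, and it might donate weakly to C1. The forecaster concluded that these features should lower the barrier.

And the overall energy? The forecaster reasoned that carbon-sulfur pi bonds were weak, so trading a carbon-carbon pi bond for one should pay only mildly. The product should gain conjugation of the thiocarbonyl with the aryl ring, but it should lose the styrene-type conjugation of the reactant. The forecaster expected a step running slightly downhill.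

Before we write a number on the board, what follows is electronic energy at ωB97M-V/def2-TZVP on geometries from B3LYP-D3(BJ)/def2-SVP in the gas phase, with each barrier counted from the reactant at its lowest located minimum, wherever nothing else is named. The calculation places the saddle point at a barrier that comes to 26.5 kcal/mol above the reactant at its lowest located minimum, in electronic energy at ωB97M-V/def2-TZVP//B3LYP-D3(BJ)/def2-SVP in the gas phase. On the height of the climb, the blind forecast of 23.0 kcal/mol for the barrier in electronic energy above the reactant at its lowest located minimum at ωB97M-V/def2-TZVP//B3LYP-D3(BJ)/def2-SVP in the gas phase turned out 3.5 kcal/mol too low.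

Now we go through the kinds of energy. Zero-point energy is the energy of vibration that a molecule keeps even in its lowest vibrational state. With that term included, we reach a barrier that comes to 26.6 kcal/mol above the reactant at its lowest located minimum, in electronic energy with zero-point energy at ωB97M-V/def2-TZVP//B3LYP-D3(BJ)/def2-SVP in the gas phase. Enthalpy comes next, with a barrier that comes to 25.9 kcal/mol above the reactant at its lowest located minimum, in enthalpy at ωB97M-V/def2-TZVP//B3LYP-D3(BJ)/def2-SVP in the gas phase. Free energy brings us to a barrier that comes to 27.8 kcal/mol above the reactant at its lowest located minimum, in free energy (harmonic, 1 atm) at ωB97M-V/def2-TZVP//B3LYP-D3(BJ)/def2-SVP in the gas phase. Treating the low modes after Grimme, we write a barrier that comes to 27.4 kcal/mol above the reactant at its lowest located minimum, in free energy (low modes after Grimme, 1 atm) at ωB97M-V/def2-TZVP//B3LYP-D3(BJ)/def2-SVP in the gas phase. Then comes the standard state, and the harmonic treatment stands at a barrier that comes to 27.8 kcal/mol above the reactant at its lowest located minimum, in free energy (harmonic, 1 M) at ωB97M-V/def2-TZVP//B3LYP-D3(BJ)/def2-SVP in the gas phase. The treatment of the low modes after Grimme stands at a barrier that comes to 27.4 kcal/mol above the reactant at its lowest located minimum, in free energy (low modes after Grimme, 1 M) at ωB97M-V/def2-TZVP//B3LYP-D3(BJ)/def2-SVP in the gas phase.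

Where does the count begin? The minimum at the reactant end of the path is a starting point of its own, and from it we count a barrier that comes to 26.5 kcal/mol above the minimum at the reactant end of the path, in electronic energy at ωB97M-V/def2-TZVP//B3LYP-D3(BJ)/def2-SVP in the gas phase.

Now to where the step leads. The path ends with a -3.7 kcal/mol reaction energy between the minima at the two ends of the path, in electronic energy at ωB97M-V/def2-TZVP//B3LYP-D3(BJ)/def2-SVP in the gas phase. We also note a -3.7 kcal/mol reaction energy between the reactant and the product, each at its lowest located minimum, in electronic energy at ωB97M-V/def2-TZVP//B3LYP-D3(BJ)/def2-SVP in the gas phase. The board then gets a -5.7 kcal/mol reaction energy between the minima at the two ends of the path, in electronic energy at B3LYP-D3(BJ)/def2-SVP in the gas phase. The blind forecast of -4.0 kcal/mol for the reaction energy in electronic energy between the reactant and the product, each at its lowest located minimum at ωB97M-V/def2-TZVP//B3LYP-D3(BJ)/def2-SVP in the gas phase turned out 0.3 kcal/mol too low, which counts as a hit.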